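In `C[C@H:2]1[O:7][C:6](=O)[CH2:8][CH:4]=[C:3]1Br>>C/[CH:2]=[C:3](/Br)[CH:4]=[CH2:8].O=[C:6]=[O:7]` the two bonds that have to break are C8-C6 and C2-O7, and the double bonds to be made are C8-C4, C3-C2 and O7-C6. As drawn, from left to right, this step is a retro-hetero-Diels-Alder loss of carbon dioxide from a 3,6-dihydro-2-pyranone to a diene. The reactant `C[C@H:2]1[O:7][C:6](=O)[CH2:8][CH:4]=[C:3]1Br` is a six-membered ring, a cyclic ester, made up of C2, O7, C6, C8, C4 and C3. O7 is the ring oxygen. C6 is the ester carbon, carrying its carbonyl oxygen and bonded to O7 and C8. C8 is a methylene carbon between C6 and C4. C4 bears one hydrogen and is double-bonded to C3. C3 carries the bromine and is bonded to C2. C2 closes the ring back to O7 and bears a methyl group and one hydrogen, and it is the one stereocentre drawn.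

C8-C6 breaks and C2-O7 breaks, so the ester carbon leaves the ring with both of its oxygens. O7-C6 rises to a double bond, and that fragment is carbon dioxide, `O=C=O`. C8-C4 rises to a double bond, C3-C2 rises to a double bond, and C4-C3 drops to a single bond. No hydrogen moves from one atom to another, and the bromine stays on C3. The open-chain diene `[CH2:8]=[CH:4]/[C:3](Br)=[CH:2]\C` has a terminal methylene at C8, and the bromine now sits on a carbon between the two double bonds. The stereocentre at C2 is gone, and as drawn the methyl group on C2 and the bromine on C3 stand on opposite sides of the new double bond.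

Counted from the reactant at its lowest located minimum: electronic energies, gas phase, geometries from B3LYP-D3(BJ)/def2-SVP throughout. -0.5 kcal/mol: by so much this step's barrier moves from B3LYP/def2-SVP, 45.6 kcal/mol, to B3LYP-D3(BJ)/def2-SVP, 45.1 kcal/mol. Its class, 476 steps computed alike, has a median of -1.0 kcal/mol for that change, with eight of ten from -1.7 kcal/mol to -0.1 kcal/mol: this step lies inside that span. Add the class's median to a barrier at B3LYP/def2-SVP: in eight of ten or more of these steps the sum lay within 0.9 kcal/mol of the barrier at B3LYP-D3(BJ)/def2-SVP; on a next step of the class allow for as much. Held against this step: the sum, 44.6 kcal/mol, lies 0.5 kcal/mol from the barrier at B3LYP-D3(BJ)/def2-SVP, 45.1 kcal/mol: inside the allowance.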